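Which bonds have to be made and broken in `C[c:4]1[n:6][n:2][cH:1][n:9][n:7]1.O=C/[CH:8]=[CH:3]/C(F)(F)F>>C[C@@:4]12[N:6]=[N:2][C@@H:1]([N:9]=[N:7]1)[C@@H:8](C=O)[C@@H:3]2C(F)(F)F`? Two bonds form, C4-C3 and C1-C8, each between a carbon of the ring and a carbon of the alkene. None of the other bonds comes apart outright. C3-C8 drops to a single bond, and every remaining change lies in the ring.

What does the ring bring to this? In `C[c:4]1[n:6][n:2][cH:1][n:9][n:7]1` it has six atoms, four nitrogens and two carbons. C4 carries the methyl group and C1 carries a hydrogen. These two carbons stand opposite each other, with N6 and N2 on one side of the ring and N7 and N9 on the other.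

What does the alkene bring? In `O=C/[CH:8]=[CH:3]/C(F)(F)F` the double bond C3-C8 has a trifluoromethyl group on C3 and a formyl group on C8, and each of these carbons also holds one hydrogen.

Which alkene carbon meets which ring carbon? The drawn product `C[C@:4]12[N:7]=[N:9][C@H:1]([N:2]=[N:6]1)[C@@H:8](C=O)[C@@H:3]2C(F)(F)F` settles it: C3 is bonded to C4, and C8 is bonded to C1. The carbon with the trifluoromethyl group stands next to the carbon with the methyl group, and the carbon with the formyl group stands next to the ring carbon that holds hydrogen.

What becomes of the ring? C4 ends with four single bonds, to the methyl carbon, C3, N6 and N7. C1 ends with four single bonds as well, to hydrogen, C8, N2 and N9. N6-N2 and N7-N9 rise to double bonds. The product is a cage: three bridges of two atoms each span C4 and C1, one made of N6 and N2, one of N7 and N9, and one of C3 and C8. Each pair of bridges closes a ring of six atoms.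

How high is the barrier to this change?

Energies are electronic, at B3LYP-D3(BJ)/def2-SVP; the barrier is counted from the complex of the two partners; each number in a solvent rests on single points at the gas-phase geometries and is set against the gas phase; 0.5 kcal/mol or less counts as about the same.

The calculation finds a barrier of 21.3 kcal/mol in the gas phase for this step.

The conductor-like model lowers the barrier by 0.6 kcal/mol in acetonitrile and lowers it by 0.3 kcal/mol in toluene: the second counts as about the same as in the gas phase.

SMD raises the barrier by 0.4 kcal/mol in acetonitrile and raises it by 1.6 kcal/mol in toluene: the first counts as about the same as in the gas phase.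

For toluene SMD leaves the barrier 1.9 kcal/mol above the conductor-like model's, the larger of the two gaps between the models.

By charge is meant the IAO charge.

The labelled atoms are the ring atoms C4, N6, N2, C1, N9 and N7 and the alkene carbons C3 and C8; at them C4-C3 and C1-C8 form, C3-C8, C4-N6, C4-N7, N2-C1 and N9-C1 drop to single bonds, and N6-N2 and N7-N9 rise to double bonds.

At the transition state the labelled atoms bear about as much charge, signs aside, as at the reactant end of the path.

Take 100 steps computed alike whose labelled atoms bear about as much charge, signs aside, at the transition state: acetonitrile in the conductor-like model lowers the barrier in 51 of them, leaves it about the same in 33 and raises it in 16; this step is among the 51 with the lower barrier; in SMD acetonitrile leaves this step's barrier about the same.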